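`CC[C:2]#[N+:4][CH2-:8].C[C:1](C)=[CH:5]C(F)(F)F>>CC[C:2]1=[N:4][CH2:8][C@@H:5](C(F)(F)F)[C:1]1(C)C`

`CC[C:2]#[N+:4][CH2-:8].C[C:1](C)=[CH:5]C(=O)C(F)(F)F>>CC[C:2]1=[N:4][CH2:8][C@H:5](C(=O)C(F)(F)F)[C:1]1(C)C`

The two reactions shown share their class: either one, taken from left to right as drawn, is a 1,3-dipolar cycloaddition of a nitrile ylide to an alkene.

One change separates the two drawings: the trifluoromethyl member has a trifluoromethyl group on C5, and the trifluoroacetyl member has a trifluoroacetyl group there, with a carbonyl carbon between C5 and the three-fluorine carbon. The bond changes are the same in both members, so I note them once.

Left-hand side: two separate molecules. One is the nitrile ylide, a chain of C8, N4 and C2, with a formal minus charge on the methylene end C8, a formal plus charge on N4, a triple bond from N4 to C2 and an ethyl group on C2. The other is the alkene: C1 carries two methyl groups and is double-bonded to C5, which carries one hydrogen and the changed group.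

Right-hand side: one molecule with a five-membered ring of C2, N4, C8, C5 and C1, and no formal charges. New on this side are C2-C1 and C8-C5. C1-C5 drops to a single bond, and the triple bond from N4 to C2 is now a double bond. No pair of atoms loses its connection entirely.

The changed group stands directly on C5 on both sides, so it sits on an atom whose bonds change. On the left, C5 is an alkene carbon; on the right, it is a ring carbon bonded to C8 and C1.

Right-hand side less left-hand side, taken between the separate, relaxed molecules of the two sides: that is either member's reaction energy; neither the kind of energy nor the level changes: each number is an electronic reaction energy at B3LYP-D3(BJ)/def2-SVP; in the solvent model no structure is relaxed again: reactants and products stand as optimised in the gas phase; a difference of 1.0 kcal/mol or less is too close to call; above that, the lower reaction energy is the more negative or less positive one.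

In the gas phase, -72.2 kcal/mol is computed as the reaction energy of the trifluoromethyl member, -65.9 kcal/mol as that of the trifluoroacetyl member, so that the trifluoromethyl member lies 6.3 kcal/mol lower.

The trifluoromethyl member's reaction energy in a conductor-like polarizable continuum model of toluene amounts to -71.7 kcal/mol, the trifluoroacetyl member's to -65.2 kcal/mol; the two differ by 6.5 kcal/mol, with the trifluoromethyl member the lower.

Subtracting the trifluoromethyl member's reaction energy from the trifluoroacetyl member's gives the energy of a formal exchange: the trifluoroacetyl member's reaction forwards, the trifluoromethyl member's backwards.

The trifluoromethyl member's reaction energy shifts by +0.5 kcal/mol between the gas phase and the conductor-like model of toluene; the trifluoroacetyl member's shifts by +0.7 kcal/mol; the difference was +6.3 kcal/mol and becomes +6.5 kcal/mol: a change of 0.2 kcal/mol.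

For this class the count runs over 328 pairs, which draw on 315 reactions: 0.2 kcal/mol is the median size of a difference's change, 0.3 kcal/mol that of a reaction energy's shift; in eight pairs out of ten the change is 0.3 kcal/mol or less; for the 225 pairs that can be ranked in the gas phase, the ranking in the conductor-like model of toluene is the same in 220, reversed in none and too close to call in 5; the pairs counted for the class include this pair.

Looking ahead to the next pair of this class, the difference in the conductor-like model of toluene can be put equal to the one in the gas phase, a rule that is off by 0.3 kcal/mol or less eight times out of ten; the lower member stays the lower in 220 of 225 pairs that can be ranked; single reaction energies are shifted more, but less than twice as much: 0.3 kcal/mol against 0.2 kcal/mol in the median; what is measured is the change of medium, not the error of the continuum model.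

This pair: a change of 0.2 kcal/mol in the difference, within the 0.3 kcal/mol that covers eight pairs in ten; in the gas phase as in the conductor-like model of toluene, the lower reaction energy belongs to the trifluoromethyl member.

How often such an estimate holds was counted on some computed cases of the class; for further cases it may hold less often.

On the same geometries the more reliable ωB97M-V/def2-TZVP gives gas-phase reaction energies of -78.4 kcal/mol for the trifluoromethyl member and -73.2 kcal/mol for the trifluoroacetyl member.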